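What changes, bond by bond, in the step `COC(=O)[C:7](S(C)(=O)=O)=[N+:9]=[N-:8].FC(F)[C:6]#[CH:2]>>COC(=O)[C@@:7]1(S(C)(=O)=O)[N:9]=[N:8][CH:2]=[C:6]1C(F)F`, and what is its barrier?

The diazo carbon C7 of `COC(=O)[C:7](=[N+:9]=[N-:8])S(C)(=O)=O` carries two groups beside its diazo unit: a methyl ester group, joined through its carbonyl carbon, and a methylsulfonyl group, joined through sulfur. C7 bears no hydrogen. The diazo unit runs from C7 through N9 to N8, with N9 formally positive and N8 formally negative. In `[CH:2]#[C:6]C(F)F` the triple bond joins C6 and C2. C2 is the terminal alkyne carbon and carries one hydrogen; C6 carries a difluoromethyl group, whose carbon holds two fluorines and one hydrogen.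

The step drawn here, read from left to right, is a 1,3-dipolar cycloaddition of a diazo compound to an alkyne.

The two ends of the diazo unit, C7 and N8, meet the two alkyne carbons: C7 meets C6, and N8 meets C2. Two bonds form, C7-C6 and N8-C2. This pairing places the carbon with the difluoromethyl group next to C7 and the carbon with the hydrogen next to N8. C7-N9 drops to a single bond, and C6-C2 passes from a triple to a double bond. At the saddle point the reacting atoms C7, N9, N8, C2 and C6 form a ring of five atoms.

The product `COC(=O)[C@@:7]1(S(C)(=O)=O)[N:9]=[N:8][CH:2]=[C:6]1C(F)F` holds a new five-membered ring. In it C7 is a stereocentre with four single bonds, to the ester group, the sulfonyl group, N9 and C6; C2 keeps its hydrogen, C6 keeps its difluoromethyl group, and the formal charges on N9 and N8 are gone.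

Geometries from B3LYP-D3(BJ)/def2-SVP; on them electronic energies in the gas phase, barriers from the separated molecules. 19.6 kcal/mol at M06-2X/def2-TZVP, 17.6 kcal/mol at ωB97M-V/def2-TZVP: this step's barrier moves by -2.0 kcal/mol between the two. Eight of ten of the 226 steps of its class computed alike show a move between -2.4 kcal/mol and -1.4 kcal/mol, with a median of -1.9 kcal/mol: this step lies inside that span. The barrier at M06-2X/def2-TZVP with the class's median added came within 0.5 kcal/mol of the barrier at ωB97M-V/def2-TZVP in eight of ten or more of these steps: allow for as much on a next step of the class. For this step too the sum came within the allowance: 17.7 kcal/mol, 0.1 kcal/mol from its barrier at ωB97M-V/def2-TZVP.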